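The forecaster could see the drawn structures, the bonds that change, the level and the medium, and it could see no number of the calculation. All of its reasoning had to start from this reaction: `CCOc1cccc[n:9]1.C1CC1[CH2:1][Cl:8]>>CCOc1cccc[n+:9]1[CH2:1]C1CC1.[Cl-:8]`.

As drawn, from left to right, this step is a Menshutkin-type alkylation of an azine at nitrogen by an alkyl halide.

Who are the partners? Partner A is `CCOc1cccc[n:9]1`, which bears N9, and partner B is `[Cl:8][CH2:1]C1CC1`, which bears C1 and Cl8.

What stands where in the two structures? Partner A has a six-membered ring with an ethoxy group on one ring carbon. That ring carbon is bonded to N9. Partner B carries a cyclopropyl ring, a ring of three carbons. C1 is the methylene carbon between that ring and Cl8. N9-C1 forms and C1-Cl8 breaks. As drawn, N9 carries a formal positive charge in the product, and Cl8 leaves as chloride.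

What should this step cost, and how should its saddle point look? The forecaster reasoned that N9 would attack C1 from the back side and push out the chloride in a single move. It argued that the oxygen lone pair of the ethoxy group would raise the nucleophilicity of N9, which is probably mistaken, since the inductive pull of an alkoxy group next to the ring nitrogen outweighs its donation and makes that nitrogen less nucleophilic. The forecaster thought that the same group would hinder the approach to C1. It reasoned that the bent bonds of the cyclopropyl ring could donate a little into C1. The forecaster concluded that these effects would largely offset each other in the barrier. The forecaster judged that a primary chloride would give the barrier its scale. It reasoned that the leaving chloride would need C1-Cl8 stretched considerably while N9-C1 was still developing. The forecaster expected a central saddle point. It guessed a value for the barrier and a value for each of the two lengths.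

Is there a single saddle point between the two ends? The path runs in one stage, and the saddle point has a single imaginary frequency of 279i cm-1. The optimised structure carries an angle N9-C1-Cl8 of 156° at the transition state.

What does the breaking bond measure? The path opens with C1-Cl8 measuring 1.85 Å at the reactant end of the path, and the saddle point has C1-Cl8 measuring 2.46 Å at the transition state. The forecast of 2.40 Å for C1-Cl8 is 0.06 Å shorter than the calculated value and counts as a hit.

And the forming bond? The path closes with N9-C1 measuring 1.49 Å at the product end of the path, and the saddle point has N9-C1 measuring 2.34 Å at the transition state. The forecast of 2.10 Å for N9-C1 is 0.24 Å shorter than the calculated value.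

The look of the saddle point is the next question. By bond order is meant the Wiberg bond order in the IAO basis, by charge the IAO charge, at B3LYP-D3(BJ)/ma-def2-SVP (with p functions on hydrogen). The optimised structure has an N9-C1 bond order of 0.22 at the transition state and a C1-Cl8 bond order of 0.38. N9-C1 has made 23% of its change in bond order, and C1-Cl8 has made 59% of its change in bond order. The two forming and breaking bonds have made 41% of their change in bond order on average. The same structure has a synchronicity of 0.56 at the transition state. The blind forecast that the transition state would be central holds: the saddle point is central. Along the path N9-C1 lags behind C1-Cl8.

Where does the charge go on the way to the saddle point? The path opens with a charge of -0.21 e on Cl8 at the reactant end of the path, and the saddle point has a charge of -0.71 e on Cl8 at the transition state. For the nucleophilic end, the calculation has a charge of -0.35 e on N9 at the reactant end of the path and a charge of -0.26 e on N9 at the transition state. Partner A has given up 0.18 e of charge at the transition state, and partner B has taken up 0.18 e of charge at the transition state.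

What does it cost to bring the two partners into this geometry? Energies are given in electronic energy at ωB97M-V/def2-TZVP//B3LYP-D3(BJ)/ma-def2-SVP (with p functions on hydrogen) in a conductor-like polarizable continuum model of acetonitrile, unless something else is named, and a barrier is counted from the complex of the two partners; the geometries were optimised in that medium too. The electronic distortion energy of partner B at B3LYP-D3(BJ)/ma-def2-SVP (with p functions on hydrogen) in a conductor-like polarizable continuum model of acetonitrile, 17.8 kcal/mol, is larger than that of partner A, 1.1 kcal/mol. Against this cost stands an electronic interaction energy of -7.7 kcal/mol between the two distorted partners at the transition state at B3LYP-D3(BJ)/ma-def2-SVP (with p functions on hydrogen) in a conductor-like polarizable continuum model of acetonitrile.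

What is the energy of the whole step? Its two ends are separated by a reaction energy in electronic energy between the minima at the two ends of the path at ωB97M-V/def2-TZVP//B3LYP-D3(BJ)/ma-def2-SVP (with p functions on hydrogen) in a conductor-like polarizable continuum model of acetonitrile that comes to -12.5 kcal/mol.

How high is the barrier? With the saddle point and the minima on both sides kept as optimised at B3LYP-D3(BJ)/ma-def2-SVP (with p functions on hydrogen), the barrier in electronic energy above the complex of the two partners in a conductor-like polarizable continuum model of acetonitrile comes to 15.4 kcal/mol at B3LYP-D3(BJ)/ma-def2-SVP (with p functions on hydrogen), 17.8 kcal/mol at B3LYP-D3(BJ)/def2-TZVP, 23.8 kcal/mol at M06-2X/def2-TZVP, 23.4 kcal/mol at ωB97X-D/def2-TZVP and 23.0 kcal/mol at ωB97M-V/def2-TZVP. The blind forecast of 25.0 kcal/mol for the barrier in electronic energy above the complex of the two partners at ωB97M-V/def2-TZVP//B3LYP-D3(BJ)/ma-def2-SVP (with p functions on hydrogen) in a conductor-like polarizable continuum model of acetonitrile lies 2.0 kcal/mol over the calculated value and counts as a hit.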